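Look with me at the groups around the reacting atoms in this drawing: `c1(-c2ncc(C#N)c(n2)N)c2ccc[n:8]c2n(n1)Cc1c(F)cccc1.[CH3:1][Br:6]>>c1(C#N)cnc(nc1N)-c1nn(c2[n+:8]([CH3:1])cccc12)Cc1ccccc1F.[Br-:6]`. What do you see next to N8? It is a ring nitrogen of a six-membered ring, and in the reactant it carries no substituent. One of its neighbours is a ring carbon bearing hydrogen. The other is a fusion carbon shared with the five-membered ring, and that carbon is bonded to the ring nitrogen bearing the fluorobenzyl group. Elsewhere on the five-membered ring, a carbon carries a second six-membered ring with two nitrogens, an amino group and a cyano group. And C1? It carries three hydrogens and Br6, and nothing else.

Which bonds change? N8-C1 forms and C1-Br6 breaks, which leaves a formal positive charge on N8 and a bromide ion. The step is a halide displacement at carbon by the ring nitrogen of a pyridine-type ring.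

What are the lengths on each side? For the bromomethane, the calculation returns C1-Br6 at 1.94 Å at the reactant end. For the new bond, the methylated ring shows N8-C1 measuring 1.47 Å in the path's last minimum.

Now, what does the saddle point look like? The optimised structure has lengths of 1.89 Å for N8-C1 and 2.50 Å for C1-Br6 at the saddle. How much bonding do you find in each of these two contacts? A word on terms: the charges and the Wiberg bond orders are those of GFN2-xTB. The computed structure carries a bond order of 0.43 for N8-C1 at the transition state and a bond order of 0.50 for C1-Br6. Which partner gives electrons? You can read that from the charges: the substrate has given up charge at the saddle point, and the bromomethane has taken up charge at the saddle point.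

So how high is this step? Behind both geometries and energies stands the neural network potential OrbMol v2. For the energy, note that the scale is gas-phase electronic energy, from the partners' complex, where nothing else is named. For this step the calculation yields a barrier of 35.6 kcal/mol. One starting conformer underlies the barrier. The potential was built to copy ωB97M-V in def2-TZVPD.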